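In `F[C:1][Cl:2].Clc1ccccc1[SiH3:4]>>F[C@@H:1]([Cl:2])[SiH2:4]c1ccccc1Cl` the bonds to be made are C1-Si4 and C1-H4, and the bond to be broken is Si4-H4.

As drawn, from left to right, this step is an insertion of a singlet carbene into the Si-H bond of a hydrosilane.

What do the structures show? On the left, C1 carries fluorine and chlorine and has no hydrogen. Si4 carries the benzene ring, whose neighbouring ring carbon bears a chlorine, and H4 sits on Si4. On the right, C1 has four neighbours: fluorine, chlorine, Si4 and the former H4. Si4 stays on the ring.

Where does the geometry come from? The saddle point and the minima on both sides were optimised at B3LYP-D3(BJ)/def2-SVP, in gas phase. Every other level here is a single-point calculation on those structures. Two questions are open: how high is the barrier at each level, and how far does each value lie from that of the geometry's own level?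

Energies need a convention: unless something else is named, barriers are counted from the separated molecules and given in electronic energy, in the gas phase, at B3LYP-D3(BJ)/def2-SVP. The starting value for this insertion is a barrier that comes to 6.0 kcal/mol above the separated molecules, in electronic energy at B3LYP-D3(BJ)/def2-SVP in the gas phase.

What do the other levels give? A change of basis set alone leaves the step with a barrier that comes to 9.7 kcal/mol above the separated molecules, in electronic energy at B3LYP-D3(BJ)/6-31G(d)//B3LYP-D3(BJ)/def2-SVP in the gas phase. On that basis set, another functional gives the step a barrier that comes to 12.6 kcal/mol above the separated molecules, in electronic energy at M06-2X/6-31G(d)//B3LYP-D3(BJ)/def2-SVP in the gas phase. The remaining level differs from the geometry's own in both functional and basis set, and there the calculation shows a barrier that comes to 12.1 kcal/mol above the separated molecules, in electronic energy at ωB97M-V/def2-TZVP//B3LYP-D3(BJ)/def2-SVP in the gas phase.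

What separates the two ends of the step? The geometry's own level has a reaction energy that comes to -72.0 kcal/mol between the separate, relaxed molecules of the two sides, in electronic energy at B3LYP-D3(BJ)/def2-SVP in the gas phase. With the change of basis set alone, the step shows a reaction energy that comes to -71.1 kcal/mol between the separate, relaxed molecules of the two sides, in electronic energy at B3LYP-D3(BJ)/6-31G(d)//B3LYP-D3(BJ)/def2-SVP in the gas phase. The next level brings a reaction energy that comes to -72.7 kcal/mol between the separate, relaxed molecules of the two sides, in electronic energy at M06-2X/6-31G(d)//B3LYP-D3(BJ)/def2-SVP in the gas phase. The remaining level brings a reaction energy that comes to -69.5 kcal/mol between the separate, relaxed molecules of the two sides, in electronic energy at ωB97M-V/def2-TZVP//B3LYP-D3(BJ)/def2-SVP in the gas phase.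

That leaves the second question, taken in the same order. For the change of basis set, from B3LYP-D3(BJ)/def2-SVP to B3LYP-D3(BJ)/6-31G(d)//B3LYP-D3(BJ)/def2-SVP the barrier, counted from the separated molecules, rises by 3.7 kcal/mol; both barriers are in electronic energy in the gas phase. For the change of functional on that basis set, from B3LYP-D3(BJ)/def2-SVP to M06-2X/6-31G(d)//B3LYP-D3(BJ)/def2-SVP the barrier, counted from the separated molecules, rises by 6.6 kcal/mol; both barriers are in electronic energy in the gas phase. For the remaining level, from B3LYP-D3(BJ)/def2-SVP to ωB97M-V/def2-TZVP//B3LYP-D3(BJ)/def2-SVP the barrier, counted from the separated molecules, rises by 6.1 kcal/mol; both barriers are in electronic energy in the gas phase.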